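Start at the reactant end of the path, with the structure as I draw it in my notebook: `[BH3-][O+]=Cc1cccc(F)c1`. It is an aryl aldehyde with a boron group hung on the carbonyl oxygen, and the ring is a six-carbon ring with one fluorine, placed meta to the side chain. With the labels on, the change to follow reads `Fc1cccc([CH:4]=[O+:8][BH3-:1])c1>>Fc1cccc([CH2:4][O:8][BH2:1])c1`.

As drawn, from left to right, this step is a hydride shift from boron to carbon in the Lewis adduct of a borane and a carbonyl compound.

On the left, C4 carries one hydrogen and the ring and is double-bonded to O8. O8 carries a formal plus charge and is joined to B1, which carries a formal minus charge. B1 holds three hydrogens, and the one named H1 is the one that moves. On the right, C4 carries two hydrogens, the ring and O8, and both O8 and B1 are drawn without formal charge. The fluorine and the ring stay as drawn on both sides.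

The bookkeeping is short: one bond forms and one breaks. H1-C4 forms and B1-H1 breaks, while C4-O8 drops to a single bond. H1 is joined to B1, B1 to O8 and O8 to C4, so H1 and C4 start out three bonds apart along that chain.

What I want from the calculation is the place of the transition state, its height, and the state of the two bonds at H1 along the way. Throughout, the level is B3LYP-D3(BJ)/def2-SVP in the gas phase and the energies are given in electronic energy, unless something else is named; a barrier is counted from the minimum at the reactant end of the path. Also, by bond order is meant the Wiberg bond order in the IAO basis, by charge the IAO charge.

The atoms to watch are H1, its present partner B1 and its new partner C4. At 3% of the stretch of the path in which the bonds change the electronic energy at B3LYP-D3(BJ)/def2-SVP in the gas phase is 15.3 kcal/mol above the minimum at the reactant end of the path, with H1-C4 at 2.16 Å (bond order 0.04), B1-H1 at 1.24 Å (0.90).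

Where does the transition state lie? The transition state lies at 17% of the stretch of the path in which the bonds change. Judged by how far the bond changes have come at the transition state, 12% on average (under 40% early, over 60% late), the transition state is early; the per cent of the stretch says where it lies on the way, which is another measure.

How high does the path climb from the adduct? The calculation gives a 15.7 kcal/mol barrier in electronic energy above the minimum at the reactant end of the path at B3LYP-D3(BJ)/def2-SVP in the gas phase. Beside it stands a 13.7 kcal/mol barrier in electronic energy above the minimum at the reactant end of the path at ωB97M-V/def2-TZVP//B3LYP-D3(BJ)/def2-SVP in the gas phase. The path runs in one stage.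

Where do H1-C4 and B1-H1 stand on the far side of the transition state? At 76% of the stretch of the path in which the bonds change the electronic energy at B3LYP-D3(BJ)/def2-SVP in the gas phase is 6.0 kcal/mol below the minimum at the reactant end of the path, with H1-C4 at 1.14 Å (bond order 0.78), B1-H1 at 1.75 Å (0.11).

At 76% of that stretch the path is not yet at its end: the energy there lies 26.2 kcal/mol above the minimum at the product end of the path. For the step as drawn, the calculation gives a -32.2 kcal/mol reaction energy in electronic energy between the minima at the two ends of the path at B3LYP-D3(BJ)/def2-SVP in the gas phase.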